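The cyanomethyl member: `N#CC[C:1]1=[CH:5][C@H:6](c2ccccc2)[S:9](=O)(=O)[CH2:8]1>>N#CC[C:1](/[CH:5]=[CH:6]/c1ccccc1)=[CH2:8].O=[S:9]=O`. The ethoxy member: `CCO[C:1]1=[CH:5][C@@H:6](c2ccccc2)[S:9](=O)(=O)[CH2:8]1>>CCO[C:1](/[CH:5]=[CH:6]/c1ccccc1)=[CH2:8].O=[S:9]=O`. As drawn, from left to right, either reaction is a cheletropic loss of sulfur dioxide from a 3-sulfolene to a diene.

Apart from the opposite configurations drawn at C6, which do not affect the barriers, the single change between the two structures is the group on C1: a cyanomethyl group in the cyanomethyl member, an ethoxy group in the ethoxy member. The cyanomethyl group is tied to C1 through its methylene carbon and carries the cyano group one atom out; the ethoxy group is tied to C1 through its oxygen. Each reactant is a five-membered ring of four carbons and one sulfur. Going round it: C1 is double-bonded to C5, C5 is joined to C6, C6 bears a phenyl ring and one hydrogen and is bonded to S9, S9 carries two oxygens and is bonded to C8, and C8 is a methylene carbon bonded back to C1.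

In both reactions C6-S9 and C8-S9 break, and S9 leaves with its two oxygens as sulfur dioxide. As drawn, no new connection between atoms forms. C1-C5 drops to a single bond, and C6-C5 and C1-C8 each rise to a double bond.

The changed group sits on C1, an atom that keeps all its neighbours and holds neither breaking bond. C1 is directly bonded to C8, which loses its bond to S9, and C6 lies beyond C5. Besides sulfur dioxide, each member gives an open-chain diene: C8 is now a terminal methylene on C1, C1 still carries the varied group, and the phenyl ring stays on C6.

The energies at both levels rest on the geometries optimised at B3LYP-D3(BJ)/def2-SVP; either member's barrier starts from the reactant at its lowest located minimum; which barrier is the lower is said only for gaps over 1.0 kcal/mol; every barrier below is an electronic energy in the gas phase. At B3LYP/def2-SVP the barrier is 14.4 kcal/mol for the cyanomethyl member and 15.5 kcal/mol for the ethoxy member: the two lie 1.1 kcal/mol apart, and the cyanomethyl member has the lower barrier. The cyanomethyl member comes to a barrier of 15.5 kcal/mol at B3LYP-D3(BJ)/def2-SVP, the ethoxy member to one of 15.3 kcal/mol; with 0.2 kcal/mol between the two, the barriers are too close to call. Going from B3LYP/def2-SVP to B3LYP-D3(BJ)/def2-SVP, the barrier of the cyanomethyl member moves by +1.1 kcal/mol, that of the ethoxy member by -0.2 kcal/mol; taken as the ethoxy member's barrier less the cyanomethyl member's, the gap is +1.1 kcal/mol at B3LYP/def2-SVP and -0.2 kcal/mol at B3LYP-D3(BJ)/def2-SVP, a move of 1.3 kcal/mol. Among 397 counted pairs that 293 reactions of the class form, a single barrier moves by a median of 0.7 kcal/mol, the gap of a pair by a median of 0.5 kcal/mol, signs left aside; eight of ten gaps stay within 1.1 kcal/mol; counted over the 246 pairs whose gap is called at B3LYP/def2-SVP: the same order at B3LYP-D3(BJ)/def2-SVP in 192, the other order in none, too close to call in 54; the count takes in this pair too. When a further pair of the class is taken up, the gap at B3LYP-D3(BJ)/def2-SVP is usually found within 1.1 kcal/mol of the gap at B3LYP/def2-SVP; a single barrier moves further, though by less than twice as much: 0.7 kcal/mol in the median against 0.5 kcal/mol; these numbers leave aside how near either level comes to the truth. Worked on this pair: a move of 1.3 kcal/mol, beyond the allowance of 1.1 kcal/mol; the order of the two is called at B3LYP/def2-SVP and too close to call at B3LYP-D3(BJ)/def2-SVP.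

How often such an estimate holds was counted on some computed cases of the class; for further cases it may hold less often.

Outside that comparison, on the same geometries, the more reliable ωB97M-V/def2-TZVP gives barriers of 29.1 kcal/mol for the cyanomethyl member and 29.5 kcal/mol for the ethoxy member.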